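`OC[C@@:1]1([CH3:8])O[CH2:2]1`

Let us put the bonds on the board. C2-H8 forms. C8-H8 breaks. C1-C2 breaks. Those are the three changes we can read straight off the drawing, and the whole reaction is `OC[C@@:1]1([CH3:8])O[CH2:2]1>>OC[C:1](O[CH3:2])=[CH2:8]`.

The starting material `OC[C@@:1]1([CH3:8])O[CH2:2]1` is a three-membered ring made of C1, C2 and an oxygen. C1 also carries a hydroxymethyl group and the methyl group whose carbon is C8, and H8 is one of the hydrogens on that methyl. In `OC[C:1](O[CH3:2])=[CH2:8]` the ring is gone. The oxygen still holds on to both carbons, so it now bridges C1 and a methyl group built on C2. The bond C8-C1, drawn single at the start, rises to a double bond. The hydroxymethyl group is a bystander in the drawing on both sides.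

If we trace the reacting atoms, H8 sits on C8, C8 on C1, C1 on C2, and H8 ends on C2. That closes a ring of four atoms at the transition state.

What do we want to know? Where on the path does the transition state lie? How high is it? And do the ring bond and the new bond to hydrogen change together or one after the other?

Two conventions go up on the board, and then we walk along. On the bookkeeping of bonds, the bond orders are of Wiberg's kind, in the IAO basis. On energies, what follows is electronic energy at B3LYP-D3(BJ)/def2-SVP in the gas phase wherever nothing else is named, with each barrier counted from the minimum at the reactant end of the path.

We start near the reactant end and look at the four-atom ring: how long the ring bond is, and where H8 stands relative to its two carbons. The calculation gives that at 4% of the stretch of the path in which the bonds change the electronic energy at B3LYP-D3(BJ)/def2-SVP in the gas phase is 44.1 kcal/mol above the minimum at the reactant end of the path, with C2-H8 at 2.35 Å (bond order 0.01), C8-H8 at 1.10 Å (0.91), C1-C2 at 1.76 Å (0.87).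

Now we need the top. According to the calculation, the transition state lies at 56% of the stretch of the path in which the bonds change. For the height, the calculation gives a barrier of 100.0 kcal/mol in electronic energy above the minimum at the reactant end of the path at B3LYP-D3(BJ)/def2-SVP in the gas phase. On the same geometries, the second method gives a barrier of 102.5 kcal/mol in electronic energy above the minimum at the reactant end of the path at ωB97M-V/def2-TZVP//B3LYP-D3(BJ)/def2-SVP in the gas phase.

Next we go past the top and look at the same three distances again, with an eye on which carbon H8 now belongs to and on what remains between C1 and C2. The calculation shows that at 73% of the stretch of the path in which the bonds change the electronic energy at B3LYP-D3(BJ)/def2-SVP in the gas phase is 86.8 kcal/mol above the minimum at the reactant end of the path, with C2-H8 at 1.42 Å (bond order 0.52), C8-H8 at 1.73 Å (0.06), C1-C2 at 1.90 Å (0.11).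

That leaves the question of sequence for the ring bond and the new bond to hydrogen. We can mark where each one crosses its midpoint. For the ring bond, C1-C2 is half changed at 44% of the stretch of the path in which the bonds change. For the new bond, C2-H8 is half changed at 71% of that stretch. The calculation's own verdict on these two is that along the path C2-H8 lags behind C1-C2.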